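Which bonds have to be made and which broken between the labelled atoms of `C/[N+:6]([CH2-:8])=[CH:3]/C#N.CC(=O)N[CH:1]=[CH2:5]>>CC(=O)N[C@H:1]1[CH2:8][N:6](C)[C@@H:3](C#N)[CH2:5]1`?

The step drawn here, read from left to right, is a 1,3-dipolar cycloaddition of an azomethine ylide to an alkene.

Two bonds are new on the product side: C3-C5 and C8-C1. Nothing is broken outright. C5-C1 drops to a single bond, and the double bond that links N6 to C3 on the left is a single bond on the right.

What are the two molecules on the left? The ylide has the formal positive charge on N6, which also carries a methyl group. The formal negative charge stands on its methylene carbon, C8. C3 carries one hydrogen and a cyano group. The alkene has a methylene end, C5, and a second carbon, C1, that carries one hydrogen and the nitrogen of the acetamido group.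

What stands on the right? The product is one neutral molecule with a five-membered ring. The ring runs from C1 through C8, N6, C3 and C5 back to C1. C1 holds the acetamido group and C3 the cyano group, and each of the two is drawn as a stereocentre. C5 and C8 are ring methylene carbons.

Electronic energies in the gas phase are used throughout; both levels are run on one set of geometries, from B3LYP-D3(BJ)/def2-SVP; each reaction energy is taken between the separate, relaxed molecules of the two sides.

At M06-2X/def2-TZVP this step's reaction energy is -57.6 kcal/mol; at ωB97M-V/def2-TZVP it is -62.2 kcal/mol; the shift is -4.6 kcal/mol.

Within the class, over 449 counted steps, shifts run from -5.3 kcal/mol to -3.6 kcal/mol in eight cases of ten, with a median of -4.5 kcal/mol; this step is among those counted and lies inside that span.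

On a further step of the class, the reaction energy at ωB97M-V/def2-TZVP is estimated as the one at M06-2X/def2-TZVP less 4.5 kcal/mol, allowing 0.9 kcal/mol (how far the span above reaches from its median); it is the shift's spread that the margin measures: how near either level comes to the true value is another matter.

For this step the rule yields -57.6 kcal/mol less 4.5 kcal/mol, that is -62.1 kcal/mol; the calculation at ωB97M-V/def2-TZVP has -62.2 kcal/mol; 0.1 kcal/mol apart, inside the margin.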